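In `C/[CH:7]=[CH:2]/[CH:3]=[CH2:1].COC(=O)C[CH:4]=[O:9]>>COC(=O)C[C@H:4]1[C@H:7](C)[CH:2]=[CH:3][CH2:1][O:9]1`, a methyl group sits on C7 at one end of the diene, C1 at the other end is a bare methylene, and the aldehyde carbon C4 carries a methylene that leads to the ester group. The step drawn here, read from left to right, is a hetero-Diels-Alder reaction of a diene with a heterodienophile. C7-C4 forms, C1-O9 forms, and C4-O9 drops to a single bond. C7-C2 drops to a single bond, C3-C1 drops to a single bond, and C2-C3 rises to a double bond. The reacting atoms form a ring of six atoms, and the transition state is exo.

The forecaster reasoned that an aldehyde carbonyl with no Lewis acid present would be a poorer partner than a carbon-carbon double bond. It reasoned that the ester group two carbons away would offer only mild inductive activation. The new carbon-oxygen bond was expected to form late. For the reaction energy the forecaster argued that giving up a carbon-oxygen double bond would be less favourable than the all-carbon version. It thought the loss of diene conjugation would also subtract. The step should still be clearly downhill.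

The setting, unless another is named: electronic energy, ωB97M-V/def2-TZVP//B3LYP-D3(BJ)/def2-SVP, the gas phase, with a barrier measured from the separated molecules. For this saddle point the calculation gives a 25.4 kcal/mol barrier in electronic energy above the separated molecules at ωB97M-V/def2-TZVP//B3LYP-D3(BJ)/def2-SVP in the gas phase. The blind forecast of 25.0 kcal/mol for the barrier in electronic energy above the separated molecules at ωB97M-V/def2-TZVP//B3LYP-D3(BJ)/def2-SVP in the gas phase proved 0.4 kcal/mol too low, which counts as a hit.

The same saddle point can be counted in other kinds of energy. Zero-point energy enters with a 28.1 kcal/mol barrier in electronic energy with zero-point energy above the separated molecules at ωB97M-V/def2-TZVP//B3LYP-D3(BJ)/def2-SVP in the gas phase. The enthalpy of activation is the enthalpy of the saddle point minus that of the reactants: electronic energy plus zero-point energy plus the thermal terms. Enthalpy itself yields a 26.9 kcal/mol barrier in enthalpy above the separated molecules at ωB97M-V/def2-TZVP//B3LYP-D3(BJ)/def2-SVP in the gas phase. The free energy brings a 42.4 kcal/mol barrier in free energy (harmonic, 1 atm) above the separated molecules at ωB97M-V/def2-TZVP//B3LYP-D3(BJ)/def2-SVP in the gas phase. A separate treatment of the low modes yields a 42.6 kcal/mol barrier in free energy (low modes after Grimme, 1 atm) above the separated molecules at ωB97M-V/def2-TZVP//B3LYP-D3(BJ)/def2-SVP in the gas phase. The standard state comes next: the harmonic treatment has a 40.5 kcal/mol barrier in free energy (harmonic, 1 M) above the separated molecules at ωB97M-V/def2-TZVP//B3LYP-D3(BJ)/def2-SVP in the gas phase, and the low-mode treatment has a 40.7 kcal/mol barrier in free energy (low modes after Grimme, 1 M) above the separated molecules at ωB97M-V/def2-TZVP//B3LYP-D3(BJ)/def2-SVP in the gas phase.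

The geometries can stay while the level changes. One set of structures, the saddle point and the minima on both sides as optimised at B3LYP-D3(BJ)/def2-SVP, gives a barrier in electronic energy above the separated molecules in the gas phase of 18.4 kcal/mol at B3LYP-D3(BJ)/def2-SVP, 27.8 kcal/mol at B3LYP/6-31G(d), 24.1 kcal/mol at M06-2X/6-311+G(d,p), 21.0 kcal/mol at M06-2X/6-31G(d) and 25.4 kcal/mol at ωB97M-V/def2-TZVP. Set against the level of the geometries, in electronic energy in the gas phase, the change from B3LYP-D3(BJ)/def2-SVP to B3LYP/6-31G(d)//B3LYP-D3(BJ)/def2-SVP raises the barrier, counted from the separated molecules, by 9.4 kcal/mol. In the same comparison, in electronic energy in the gas phase, the change from B3LYP-D3(BJ)/def2-SVP to M06-2X/6-31G(d)//B3LYP-D3(BJ)/def2-SVP raises the barrier, counted from the separated molecules, by 2.6 kcal/mol. Likewise, in electronic energy in the gas phase, the change from B3LYP-D3(BJ)/def2-SVP to M06-2X/6-311+G(d,p)//B3LYP-D3(BJ)/def2-SVP raises the barrier, counted from the separated molecules, by 5.7 kcal/mol.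

Solvent comes last. At B3LYP-D3(BJ)/def2-SVP, in electronic energy, a conductor-like polarizable continuum model of toluene in place of the gas phase raises the barrier, counted from the separated molecules, by 1.3 kcal/mol; at B3LYP-D3(BJ)/def2-SVP, in electronic energy, the SMD (solvation model based on density) continuum model of toluene in place of the gas phase raises the barrier, counted from the separated molecules, by 1.8 kcal/mol. At B3LYP-D3(BJ)/def2-SVP, in electronic energy, a conductor-like polarizable continuum model of acetonitrile in place of the gas phase raises the barrier, counted from the separated molecules, by 2.2 kcal/mol; at B3LYP-D3(BJ)/def2-SVP, in electronic energy, the SMD (solvation model based on density) continuum model of acetonitrile in place of the gas phase raises the barrier, counted from the separated molecules, by 2.4 kcal/mol.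

The product is `COC(=O)C[C@@H]1OCC=C[C@H]1C`. The path has a reaction energy of -22.7 kcal/mol in electronic energy between the minima at the two ends of the path at B3LYP-D3(BJ)/def2-SVP in the gas phase. It also has a reaction energy of -26.2 kcal/mol in electronic energy between the minima at the two ends of the path at ωB97M-V/def2-TZVP//B3LYP-D3(BJ)/def2-SVP in the gas phase. The calculation finds a reaction energy of -27.1 kcal/mol in electronic energy between the separate, relaxed molecules of the two sides at ωB97M-V/def2-TZVP//B3LYP-D3(BJ)/def2-SVP in the gas phase. The blind forecast of -18.0 kcal/mol for the reaction energy in electronic energy between the separate, relaxed molecules of the two sides at ωB97M-V/def2-TZVP//B3LYP-D3(BJ)/def2-SVP in the gas phase proved 9.1 kcal/mol too high.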